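Let us begin with what the forecaster could see, and what it could not. It had the two structures, the bonds that change, the level, the medium and the question. It had no number of the calculation. You are in the same seat now. Here is the drawing: `Fc1ccc([C:1]#[N+:3][CH2-:9])cc1.Fc1ccc([C:2]#[CH:4])cc1>>Fc1ccc([C:1]2=[N:3][CH2:9][C:2](c3ccc(F)cc3)=[CH:4]2)cc1`. As drawn, from left to right, this step is a 1,3-dipolar cycloaddition of a nitrile ylide to an alkyne. Partner A is `[CH2-:9][N+:3]#[C:1]c1ccc(F)cc1`, which bears C1, N3 and C9, and partner B is `[CH:4]#[C:2]c1ccc(F)cc1`, which bears C2 and C4.

What can you read off the structures? In partner A, C1 carries a fluorophenyl ring, and N3 stands between C1 and C9, a methylene end. The drawing puts a formal positive charge on N3 and a formal negative charge on C9. In partner B, C2 carries the same kind of ring, and C4 is the terminal carbon with its one hydrogen. Two bonds form: C1-C4 and C9-C2. C4-C2 is a triple bond in partner B and a double bond in the product, and C1-N3 likewise goes from a triple bond in partner A to a double bond. The product holds a five-membered ring that carries both fluorophenyl rings.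

What would somebody make of this with no computer at hand? The forecaster reasoned that a nitrile ylide should be among the most reactive dipoles. It argued that the frontier orbitals of such a dipole should lie high in energy. The alkyne would be neither strongly activated nor strongly deactivated. It judged that the fluorine atoms on the aryl rings would not change the picture much. The forecaster concluded with one figure for the free-energy barrier, counted from the complex of the two partners.

Where should the new bonds stand at the saddle point? The forecaster expected C1-C4 to be the more advanced bond. It reasoned that C4 should carry the larger orbital coefficient and should be free of any substituent. It expected C9 to approach C2 past the aryl ring, and that approach should hold C9-C2 back. The forecaster guessed a length for each of the two bonds on that footing.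

And the place of the saddle point along the path? The forecaster reasoned that two new bonds and the loss of a high-energy dipole should make the step strongly exergonic. It concluded that the transition state should lie on the early side.

Now to the calculation. What kind of point is this, and what sort of path runs through it? The optimised structure has a single imaginary frequency of 292i cm-1. The path runs in one stage, and along the path C1-C4 and C9-C2 change together. Within that vibration, C1-C4 makes up 36% of the stretching of the two forming bonds in the imaginary mode, and C9-C2 makes up 64% of the stretching of the two forming bonds in the imaginary mode.

How high is the climb? First the ground rules: barriers are counted from the complex of the two partners; unless something else is named they are given in free energy (low modes after Grimme, 1 M), in the gas phase, at M06-2X/def2-TZVP//B3LYP-D3(BJ)/def2-SVP. The calculation gives a barrier of 13.4 kcal/mol in free energy (low modes after Grimme, 1 M) above the complex of the two partners at M06-2X/def2-TZVP//B3LYP-D3(BJ)/def2-SVP in the gas phase. The blind forecast of 18.0 kcal/mol for the barrier in free energy (low modes after Grimme, 1 M) above the complex of the two partners at M06-2X/def2-TZVP//B3LYP-D3(BJ)/def2-SVP in the gas phase lies 4.6 kcal/mol over the calculated value. Where does the path end? It closes with a reaction energy of -81.1 kcal/mol in free energy (low modes after Grimme, 1 M) between the minima at the two ends of the path at M06-2X/def2-TZVP//B3LYP-D3(BJ)/def2-SVP in the gas phase.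

Now the geometry of the saddle point. The computed structure has C1-C4 measuring 2.36 Å at the transition state. The forecast of 2.20 Å for C1-C4 is 0.16 Å shorter than the calculated value. The other new bond stands at the saddle point with C9-C2 measuring 2.60 Å. The forecast of 2.50 Å for C9-C2 is 0.10 Å shorter than the calculated value and counts as a hit. For scale, the path ends with C1-C4 measuring 1.47 Å at the product end of the path and C9-C2 measuring 1.51 Å.

Next, the bookkeeping of electrons. Bond orders are Wiberg bond orders in the IAO basis and charges are IAO charges, at B3LYP-D3(BJ)/def2-SVP. How does charge pass between the partners? Partner A has given up 0.15 e of charge at the transition state, and partner B has taken up 0.15 e of charge at the transition state. Atom by atom, the path opens with C1 with a charge of -0.09 e at the reactant end of the path and passes the saddle point with C1 with a charge of 0.03 e at the transition state.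

And the bonds themselves? The saddle point shows a bond order of 0.24 for C1-C4 and a bond order of 0.16 for C9-C2. The bonds that the drawing already has in place come in with a bond order of 2.59 for C4-C2 and a bond order of 1.51 for C9-N3. The same structure carries a synchronicity of 0.87 at the transition state. C1-C4 has made 21% of its change in bond order at the transition state, and C9-C2 has made 16% of its change in bond order. On average the two forming bonds stand at 18% of their change in bond order.

What about the position of the saddle point on the path? The blind forecast that the transition state would be early holds: the saddle point is early.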